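Read the groups off the drawing: `N#CC[N:6]=[N+:8]=[N-:7].CCOC(=O)C[C:1]#[CH:4]>>CCOC(=O)C[c:1]1[n:6](CC#N)[n:8][n:7][cH:4]1`. As drawn, from left to right, this step is a 1,3-dipolar cycloaddition of an azide to an alkyne. What sits on the azide? N6 carries a methylene group, and that methylene carries a cyano group; N8 is the central nitrogen, with a formal positive charge, and N7 is the terminal nitrogen, with a formal negative charge. And what sits on the alkyne? C4 is the terminal carbon and bears one hydrogen. C1 is the inner carbon and bears a methylene group, which is bonded to the carbonyl carbon of an ethyl ester. Which bonds must form? N6-C1 forms and N7-C4 forms. C1-C4 is a triple bond in the alkyne and a ring bond in the product. Count the ring of the product and you find five atoms: C1, N6, N8, N7 and C4. Where do the two side groups end up? The methylene with the cyano group stands on N6 and the methylene with the ester stands on C1, two ring atoms that are bonded to each other. The zero of every barrier is the separated molecules; a solvent model enters by single points alone, on the geometries optimised in the gas phase; the barriers told here are electronic energies, all at B3LYP-D3(BJ)/def2-SVP. The barrier of this step is 8.1 kcal/mol in the gas phase, 10.6 kcal/mol in a conductor-like polarizable continuum model of toluene: a change of +2.5 kcal/mol. Among the steps counted for the class, 486 in all, the median shift of the barrier is +1.1 kcal/mol; eight of ten lie between +0.6 kcal/mol and +1.7 kcal/mol; this step, itself counted, lies above that span. For a further step that belongs to this class, its barrier in the gas phase plus 1.1 kcal/mol stands for the one in the conductor-like model of toluene, in most cases within 0.6 kcal/mol (so far does the span reach from its median); that margin is on the change of medium alone; with 0.6 kcal/mol of margin on 1.1 kcal/mol, eight cases of ten share the sign of the shift, while its size runs from +0.6 kcal/mol to +1.7 kcal/mol. For the step at hand, 8.1 kcal/mol plus 1.1 kcal/mol gives 9.2 kcal/mol; in the conductor-like model of toluene the calculation finds 10.6 kcal/mol, a distance of 1.4 kcal/mol, outside the margin; without the 1.1 kcal/mol of the rule the gap is 2.5 kcal/mol.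

How often such an estimate holds was counted on some computed cases of the class; for further cases it may hold less often.

With the geometries unchanged, a better level, ωB97M-V/def2-TZVP, gives this step a gas-phase barrier of 15.2 kcal/mol.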